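`C[N:7]=[N+:2]=[N-:6].Fc1ccccc1[C:8]#[CH:5]`

The bonds to make are N7-C5 and N6-C8, and none is drawn as breaking, in the step `C[N:7]=[N+:2]=[N-:6].Fc1ccccc1[C:8]#[CH:5]>>C[n:7]1[n:2][n:6][c:8](-c2ccccc2F)[cH:5]1`. Let us read the left side together. N7 carries the methyl group and starts the chain N7, N2, N6; N2 has the formal plus charge and N6, at the open end, the formal minus charge. In the other partner, C5 and C8 are joined by a triple bond. C5 carries the hydrogen, and C8 carries the aryl ring with its fluorine in the ortho position.

Now the right side. You see a new ring of five atoms. Walk round it: N7, N2, N6, C8, C5, and back to N7. Which atom has met which? N7, the nitrogen with the methyl group, is bonded to C5, the carbon with the hydrogen. N6, the end nitrogen, is bonded to C8, the carbon with the aryl ring. Of the five ring bonds, N7-C5 and N6-C8 are new, and the other three, N7-N2, N2-N6 and C5-C8, were there from the start.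

The step drawn here, read from left to right, is a 1,3-dipolar cycloaddition of an azide to an alkyne.

You need two conventions for the walk along the path. Unless something else is named, barriers are counted from the complex of the two partners and given in electronic energy, in the gas phase, at B3LYP-D3(BJ)/def2-SVP. Also, by bond order is meant the Wiberg bond order in the IAO basis, by charge the IAO charge.

Put your eye on N7 and C5, and on N6 and C8. 26% into the stretch of the path in which the bonds change, the electronic energy at B3LYP-D3(BJ)/def2-SVP in the gas phase stands at 21.0 kcal/mol above the complex of the two partners; N7-C5 is 2.12 Å long (bond order 0.28), N6-C8 is 2.35 Å long (0.21).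

Where does the transition state lie? The transition state comes at 29% of the stretch of the path in which the bonds change.

And how far have the bond changes come there? Judged by how far the bond changes have come at the transition state, 22% on average (under 40% early, over 60% late), the transition state is early; the per cent of the stretch says where it lies on the way, which is another measure.

How high is that saddle point? The calculation finds a barrier of 21.2 kcal/mol above the complex of the two partners, in electronic energy at B3LYP-D3(BJ)/def2-SVP in the gas phase. Beside it stands a barrier of 24.4 kcal/mol above the complex of the two partners, in electronic energy at ωB97M-V/def2-TZVP//B3LYP-D3(BJ)/def2-SVP in the gas phase.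

Along the path the bonds change in one stage.

Now look again at N7 and C5, and at N6 and C8. 77% into the stretch of the path in which the bonds change, the electronic energy at B3LYP-D3(BJ)/def2-SVP in the gas phase stands at 21.6 kcal/mol below the complex of the two partners; N7-C5 is 1.54 Å long (bond order 1.02), N6-C8 is 1.76 Å long (0.90).

At 77% of that stretch the path is not yet at its end: the energy there lies 45.0 kcal/mol above the minimum at the product end of the path. For the step as a whole you have a -66.6 kcal/mol reaction energy between the minima at the two ends of the path, in electronic energy at B3LYP-D3(BJ)/def2-SVP in the gas phase.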